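`C=C/[CH:9]=[N+:5](/C)[CH2-:1].C[C:4]#[C:8]c1ccco1`

Which quantity changes from member to member along with the barrier when the alkyne in this ring closure carries a different group on C8?

The position that varies is the group on C8, and five groups are tried there: 2-furyl, 3-furyl, oxazol-2-yl, difluoromethyl and cyanomethyl. The 2-furyl member stands for the reaction as drawn: `C=C/[CH:9]=[N+:5](/C)[CH2-:1].C[C:4]#[C:8]c1ccco1>>C=C[C@H:9]1[N:5](C)[CH2:1][C:4](C)=[C:8]1c1ccco1`. One partner is the same in all five members, `C=C/[CH:9]=[N+:5](\[CH2-:1])C`. In it C9 carries a vinyl group and is doubly bonded to N5, N5 carries a methyl group and a formal positive charge, and C1 is a methylene end with a formal negative charge, bonded to N5. The other partner is an alkyne with a methyl group on C4 and the varied group on C8, here `C[C:4]#[C:8]c1ccco1`. Two bonds form, C9-C8 and C1-C4. The reacting atoms C9, C8, C4, C1 and N5 form a ring of five atoms at the transition state. As drawn, C9-N5 drops to a single bond, and C8-C4 goes from a triple to a double bond. The product, `C=C[C@@H:9]1[C:8](c2ccco2)=[C:4](C)[CH2:1][N:5]1C`, holds a five-membered ring with a double bond between C4 and C8, a methyl group on N5 and the vinyl group on C9.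

What differs sits in one place: the atom bonded to C8 and whatever hangs on it. C8 is the alkyne carbon that takes up the new bond to C9. The varied group therefore stands directly on a reacting atom, and in the product it stands on the ring double bond, next to C9.

By what is drawn, the members fall into two groups. In three of them a five-membered ring with a ring oxygen is joined to C8 through a ring carbon. In the 2-furyl alkyne that carbon is bonded to the oxygen. In the 3-furyl alkyne `C[C:4]#[C:8]c1ccoc1` it stands one atom removed from the oxygen. In the oxazol-2-yl alkyne `C[C:4]#[C:8]c1ncco1` it stands between the ring oxygen and the ring nitrogen. In the other two members C8 is bonded to an open-chain carbon with four single bonds. In the difluoromethyl alkyne `CC#CC(F)F` that carbon carries two fluorine atoms and a hydrogen. In the cyanomethyl alkyne `CC#CCC#N` it is a methylene carbon carrying a cyano group.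

Barriers come next: how high is the climb for each of the five? Unless something else is named, barriers are counted from the complex of the two partners and given in electronic energy, in the gas phase, at ωB97M-V/def2-TZVP//B3LYP-D3(BJ)/def2-SVP. In rising order of the barrier in electronic energy above the complex of the two partners at ωB97M-V/def2-TZVP//B3LYP-D3(BJ)/def2-SVP in the gas phase: the difluoromethyl member, 5.5 kcal/mol; the 2-furyl member, 7.5 kcal/mol, and the oxazol-2-yl member, 7.5 kcal/mol, and the cyanomethyl member, 7.9 kcal/mol, and the 3-furyl member, 8.0 kcal/mol, about the same. The five members cover a range of 2.5 kcal/mol between the lowest and the highest value of the barrier in electronic energy above the complex of the two partners at ωB97M-V/def2-TZVP//B3LYP-D3(BJ)/def2-SVP in the gas phase in the series. Beside it stands a range of 2.1 kcal/mol between the lowest and the highest value of the barrier in electronic energy above the complex of the two partners at B3LYP-D3(BJ)/def2-SVP in the gas phase in the series.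

Does the reaction energy change from member to member along with the barrier? In rising order of the reaction energy in electronic energy between the minima at the two ends of the path at ωB97M-V/def2-TZVP//B3LYP-D3(BJ)/def2-SVP in the gas phase: the oxazol-2-yl member, -77.8 kcal/mol, and the difluoromethyl member, -76.8 kcal/mol, about the same; the 2-furyl member, -75.6 kcal/mol, and the cyanomethyl member, -75.5 kcal/mol, and the 3-furyl member, -75.0 kcal/mol, about the same.

Now one length. How long is C9-C8, the new bond at the carbon that carries the varied group, in the saddle-point structures? In rising order of the length of C9-C8 at the transition state: the cyanomethyl member, 2.57 Å, and the difluoromethyl member, 2.58 Å, about the same; the oxazol-2-yl member, 2.78 Å; the 3-furyl member, 2.83 Å, and the 2-furyl member, 2.84 Å, about the same.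

The next questions concern bond orders and charges, and the bond orders are of Wiberg's kind, in the IAO basis and the charges are IAO charges, at B3LYP-D3(BJ)/def2-SVP. Where on the path does the transition state stand? The transition state is early in all five members. How far has each new bond come there?

Take the three members with a ring on C8. C9-C8 has made 10% of its change in bond order at the transition state of the 2-furyl member, and C1-C4 has made 26% of its change in bond order. C1-C4 is further along than C9-C8 at the transition state of the 2-furyl member. Moving the ring oxygen one atom away from the point of attachment gives the next case: C9-C8 has made 10% of its change in bond order at the transition state of the 3-furyl member, and C1-C4 has made 27% of its change in bond order. C1-C4 is further along than C9-C8 at the transition state of the 3-furyl member. With a ring nitrogen added, C9-C8 has made 11% of its change in bond order at the transition state of the oxazol-2-yl member, and C1-C4 has made 29% of its change in bond order. At the transition state of the oxazol-2-yl member, C1-C4 is further along than C9-C8.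

The two open-chain groups come next. C9-C8 has made 16% of its change in bond order at the transition state of the difluoromethyl member, and C1-C4 has made 24% of its change in bond order. C9-C8 has made 17% of its change in bond order at the transition state of the cyanomethyl member, and C1-C4 has made 26% of its change in bond order.

The remaining quantity is the charge on the two alkyne carbons, member against member. What charge does the carbon with the varied group carry? The three members with a ring show C8 with a charge of -0.11 e at the transition state of the 2-furyl member, C8 with a charge of -0.09 e at the transition state of the 3-furyl member and C8 with a charge of -0.12 e at the transition state of the oxazol-2-yl member. The two open-chain groups give C8 with a charge of -0.15 e at the transition state of the difluoromethyl member and C8 with a charge of -0.10 e at the transition state of the cyanomethyl member. The other alkyne carbon bears the methyl group in all five and is the one that bonds to the methylene end. The rings give C4 with a charge of -0.04 e at the transition state of the 2-furyl member, C4 with a charge of -0.06 e at the transition state of the 3-furyl member and C4 with a charge of -0.02 e at the transition state of the oxazol-2-yl member. The open-chain groups give C4 with a charge of -0.03 e at the transition state of the difluoromethyl member and C4 with a charge of -0.06 e at the transition state of the cyanomethyl member.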